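What comes to mind on seeing `C1[C@H](C[C@@H]2O[C@@]2(C1)/[CH:4]=[N:7]\c1ccc(cc1)F)C(C)=C.C1OC[CH:10]=[C:8](C1)[N:1]1CCC[C@H]1[C:9]([OH:5])=O>>C1[C@H](C[C@@H]2O[C@@]2(C1)[C@@H:4]([NH:7]c1ccc(cc1)F)[C@H:10]1/[C:8](CCOC1)=[N+:1]1/[C@H]([C:9](=O)[O-:5])CCC1)C(C)=C`? The forecaster reasoned at once that the enamine should be a good donor. It expected the acid on the proline ring to act as an internal general acid. What happens here is an addition of a proline enamine to an imine.

The drawn structures fix what must change. In the reactants C4 carries a double bond to N7, C10 carries a double bond to C8, C8 bears N1 of the proline ring, and H5 is bonded to O5 of the acid. In the product C4-C10 and N7-H5 are new bonds and H5-O5 is lost, with a positive charge on N1 and a negative charge on O5. Two bonds form and one breaks.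

What should decide the height of the barrier? The forecaster reasoned that the epoxide oxygen next to C4 should activate the imine. It expected acid assistance to keep the barrier down. It expected the quaternary carbon attached to C4 to raise the barrier, and it thought the ring position of C10 would add to that cost.

How far should the proton have moved at the transition state? The forecaster reasoned that proton transfer should neutralise the negative charge developing on N7. It expected an iminium carboxylate pair held close together, with H5 nearly shared and leaning towards N7. It expected H5-O5 to be clearly stretched.

And the new carbon-carbon bond? The forecaster argued that charge separation should require significant bond formation before the proton transfer paid off. It expected C4-C10 to be fairly short for such an addition.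

Each of these questions needs a number, and the energies come before the geometry. OrbMol v2 (a neural network potential) gave both energies and geometries. For the energies, counting starts at the two partners' complex, in gas-phase electronic energy, where nothing else is named. What is the height of the step? The calculation arrives at a 22.4 kcal/mol barrier, and the blind forecast of 12.0 kcal/mol for the barrier lies 10.4 kcal/mol under the calculated value. What is the balance between the two sides? This step has a -0.3 kcal/mol reaction energy between the minima at either end. The path started from a single starting conformer.

Next comes the distance between the two carbons. The optimised product has a C4-C10 length of 1.58 Å at the path's end. The saddle point has C4-C10 of length 2.31 Å at the saddle. The forecast of 2.05 Å for C4-C10 is 0.26 Å shorter than the calculated value.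

What do the neighbouring bonds show? GFN2-xTB gave the Wiberg bond orders. On the enamine and imine side, the saddle point shows a C4-C10 bond order of 0.30 in the transition state, a C8-C10 bond order of 1.41 and a C4-N7 bond order of 1.42. On the proline side it shows an N1-C8 bond order of 1.33 and an O5-C9 bond order of 1.43.

Where, then, is H5? Its two contacts at the saddle point come to an N7-H5 bond order of 0.80 and an H5-O5 bond order of 0.09. The lengths have to be checked as well. The saddle point has N7-H5 at 1.05 Å in the transition structure, and the product has an N7-H5 distance of 1.01 Å in the path's last minimum. On the acid side, the reactant has H5-O5 measuring 0.99 Å at the reactant end. The saddle point has H5-O5 measuring 1.66 Å in the transition state, and the forecast of 1.30 Å for H5-O5 is 0.36 Å shorter than the calculated value. The potential mimics ωB97M-V with def2-TZVPD. The energy of the saddle point was lowered by three tenths of a kcal/mol, to match DFT on like steps.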